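Let us start where the forecaster started, with nothing on the board but the drawn molecules. The forecaster thought at once of an oxygen handed from the peroxide end of one molecule to both carbons of the double bond of the other. It reasoned that the proton on that oxygen would swing over to the carbonyl oxygen while the bond between the two peroxide oxygens would let go.

Before we go on we name the players: partner A is `C/[CH:6]=[CH:5]\Cl`, which bears C5 and C6, and partner B is `C[C:10](=[O:7])[O:9][OH:3]`, which bears H3, O3, O7, O9 and C10. In the drawing C6 carries a methyl group and C5 carries the chlorine. C6-O3 and C5-O3 are the new bonds of the three-membered ring.

On the barrier, the forecaster reasoned that the chlorine should pull electron density out of the double bond and should make it a poorer nucleophile. It thought that the methyl group would compensate in part. The forecaster judged that the flow of electrons from the alkene to the peroxide would control the rate, so it expected a barrier somewhat above that of an ordinary alkene with two substituents.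

On the geometry, the forecaster expected the oxygen to come closer to the carbon with the methyl group than to the carbon with the chlorine. It reasoned that cationic character on the chlorine-bearing carbon would be disfavoured by the halogen, but this is probably mistaken: a chlorine lone pair can stabilise positive charge on C5, which is where a closer approach to C6 would put that charge. It expected the new bond to C6 to be still long at the saddle point. The forecaster pictured the proton transfer as coupled but lagging, so the hydrogen should stay mostly with its original oxygen and should remain at some distance from the carbonyl oxygen. With long forming bonds and a proton that would scarcely have moved, the forecaster concluded that the transition state should lie toward the reactant side.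

Now we wipe that corner of the board and bring in the optimised saddle point, starting with the ring. The computed geometry has C6-O3 at 1.94 Å at the transition state. On that length, the forecast of 2.00 Å for C6-O3 was 0.06 Å too long, which counts as a hit. For the second ring bond we note that C5-O3 at the transition state, 2.18 Å, is longer than C6-O3, 1.94 Å.

Next we turn to the proton. The saddle point shows H3-O7 at 1.59 Å at the transition state and O3-H3 at 1.02 Å. The forecast of 1.35 Å for H3-O7 was 0.24 Å too short. The peroxide bond comes out with O3-O9 at 1.86 Å, against O3-O9 at 1.43 Å at the reactant end of the path.

How far has each bond come? One convention is needed here: the charges are IAO charges and the bond orders are of Wiberg's kind, in the IAO basis, at B3LYP-D3(BJ)/def2-SVP. With that in hand, O3-O9 stands at 50% of its change in bond order at the transition state, and C6-O3 stands at 42% of its change in bond order. For the other ring bond, C5-O3 stands at 27% of its change in bond order. For the proton's pair of bonds, H3-O7 stands at 17% of its change in bond order and O3-H3 stands at 13% of its change in bond order. Over the whole set, on average the several forming and breaking bonds stand at 30% of their change in bond order. Regarding where the saddle point sits on the path, the blind forecast that the transition state would be early holds: this is an early transition state.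

We also ask which way the charge goes: partner A has given up 0.34 e of charge at the transition state.

That leaves the height of the climb. The bookkeeping comes beforehand: barriers are counted from the complex of the two partners; unless something else is named they are given in electronic energy, in the gas phase, at ωB97M-V/def2-TZVP//B3LYP-D3(BJ)/def2-SVP. Splitting the climb from the separated molecules into its parts, the 2.5 kcal/mol of electronic energy to distort partner A, the 29.0 kcal/mol of electronic energy to distort partner B and the electronic interaction energy of -16.9 kcal/mol between them add up to the barrier of 14.6 kcal/mol in electronic energy above the separated molecules at B3LYP-D3(BJ)/def2-SVP in the gas phase. From the complex, the calculation arrives at a barrier in electronic energy above the complex of the two partners at ωB97M-V/def2-TZVP//B3LYP-D3(BJ)/def2-SVP in the gas phase that comes to 29.9 kcal/mol. Set against this number, the blind forecast of 18.0 kcal/mol for the barrier in electronic energy above the complex of the two partners at ωB97M-V/def2-TZVP//B3LYP-D3(BJ)/def2-SVP in the gas phase was 11.9 kcal/mol too low.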